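I begin with what stays put: every bond survives the step, and start and end are drawn alike. Here is my first drawing, `Oc1ccc(-c2ccccc2)c[c:1]1[NH:2][C:6](=[O:3])[CH2:4]/C=C/c1ccccc1`, compound P. Here is my second, `Cc1c[n:13][c:12]([NH:11][C:10]([C@@H:7](C)CCOc2ccc(Cl)c(C)c2)=[O:9])s1`, compound Q. At the moving part I see the same unit twice: a carbonyl carbon bonded to a nitrogen, and that nitrogen carries a hydrogen and a ring carbon. In each the step is a turn about the bond from carbon to nitrogen in an N-aryl amide. Now I look for what differs there. In compound P, N2 sits on C1 of a benzene ring, and the ring carbon beside C1 holds a hydroxyl group. In compound Q, N11 sits on C12 of a thiazole ring, and C12 is bonded to N13 and to the ring sulfur. The carbonyl side differs too. C6 carries C4, a methylene group leading to an alkene and a phenyl ring. C10 carries C7, which holds a methyl group and a chain. Both geometries and energies were obtained with OrbMol v2 (a neural network potential). I take compound P first and use O3 as my reference mark. Then I ask what stands beside it at each end. C1 and H2 of compound P trade places: C1 is on the side of O3 in the form it leaves, H2 in the form it reaches. I check the bond at the hinge. C6-N2 of compound P reads 1.45 Å in the transition structure, against 1.36 Å in the form it leaves and 1.38 Å in the form it reaches. I look outward along the chain and toward the ring. C6-C4 of compound P turns as well on the way, and the group joined through N2-C1 of compound P turns as well. Now I want the energies. Gas-phase electronic energy is meant, measured from the starting form. I write down a saddle point 16.2 kcal/mol above the start for compound P. Each barrier comes from one starting conformer only. I add the end point to my notes. The step of compound P ends 4.6 kcal/mol above its start. I keep one thing about the numbers in mind. OrbMol v2 stands in for ωB97M-V/def2-TZVPD. Now I go through the same steps for compound Q, with O9 as my mark. In the form it leaves C12 of compound Q stands on the side of O9, and in the form it reaches H11 does. At the transition state both groups on N11 of compound Q lean toward O9, one on each face of the carbonyl plane. I follow the hydrogen first. At the saddle point the torsion O9-C10-N11-H11 of compound Q comes to 74°; it is about 175° in the form it leaves and about 5° in the form it reaches. Then I follow the ring carbon. The torsion O9-C10-N11-C12 of compound Q goes from about 10° in the form it leaves to -61° in the transition structure and to about -160° in the form it reaches. C10-N11 of compound Q reads 1.46 Å at the transition state, against 1.36 Å in the form it leaves and 1.39 Å in the form it reaches. The angle sum at N11 of compound Q reads about 345° in the transition structure, against 358° in the form it leaves and 359° in the form it reaches. C10-C7 of compound Q keeps the value 1.52 Å from start to end. I look at the thiazole ring next. The departure from flat about C12-N11 of compound Q reads about 35° in the transition structure, against about 10° in the form it leaves and about 25° in the form it reaches. The group joined through C12-N11 of compound Q turns as well, and the group joined through C10-C7 of compound Q turns as well. I turn to the energies of this one. The profile opens with a climb of 21.5 kcal/mol to the saddle point for compound Q. The second minimum of compound Q sits 11.5 kcal/mol above the first. My notes also gain 10.0 kcal/mol for the reverse step of compound Q. Each molecule has a single located transition state here, and more may exist. I set the two saddle points side by side. Which one stands taller? Compound Q has the higher barrier, 5.3 kcal/mol above that of compound P. I look back at the drawings before I trust that gap. Compound P has a phenyl ring on its benzene ring, and compound Q ends its chain in a chloro-substituted aryl ether. These molecules differ in more than the groups next to the axis.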